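In the diene `[CH2:5]=[CH:8]/[CH:9]=[CH:6]/N(C)C` a dimethylamino group sits on C6, at one terminus of the four-carbon chain, while the other terminus, C5, is an unsubstituted methylene end. In the alkene `C/[CH:7]=[CH:1]/C#N` the cyano group stands on C1 and a methyl group on C7. The labelled reaction is `CN(C)/[CH:6]=[CH:9]/[CH:8]=[CH2:5].C/[CH:7]=[CH:1]/C#N>>CN(C)[C@@H:6]1[CH:9]=[CH:8][CH2:5][C@@H:1](C#N)[C@@H:7]1C`. Two bonds form, C5-C1 and C6-C7, and the product is a cyclohexene in which the carbon bearing the amino group is joined to the carbon bearing the methyl group. In the transition state the reacting atoms form a ring of six atoms, and the arrangement treated is the exo one.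

How high is the barrier of this step, and how does the figure depend on what is meant by the word? A convention comes first: what follows is electronic energy at ωB97M-V/def2-TZVP on geometries from B3LYP-D3(BJ)/def2-SVP in the gas phase wherever nothing else is named, with each barrier counted from the separated molecules. On that footing the saddle point shows a 22.7 kcal/mol barrier in electronic energy above the separated molecules at ωB97M-V/def2-TZVP//B3LYP-D3(BJ)/def2-SVP in the gas phase.

The kind of energy is varied next. With vibrational zero-point terms the calculation yields a 24.7 kcal/mol barrier in electronic energy with zero-point energy above the separated molecules at ωB97M-V/def2-TZVP//B3LYP-D3(BJ)/def2-SVP in the gas phase. The enthalpy of activation is the difference in enthalpy between the transition state and the reactants, that is, the electronic difference with zero-point and thermal contributions included. Here it appears as a 23.7 kcal/mol barrier in enthalpy above the separated molecules at ωB97M-V/def2-TZVP//B3LYP-D3(BJ)/def2-SVP in the gas phase. The next kind in the series is a 38.0 kcal/mol barrier in free energy (harmonic, 1 atm) above the separated molecules at ωB97M-V/def2-TZVP//B3LYP-D3(BJ)/def2-SVP in the gas phase. With the other treatment of the low modes, the computed value is a 38.7 kcal/mol barrier in free energy (low modes after Grimme, 1 atm) above the separated molecules at ωB97M-V/def2-TZVP//B3LYP-D3(BJ)/def2-SVP in the gas phase. Changing the standard state leads to a 36.2 kcal/mol barrier in free energy (harmonic, 1 M) above the separated molecules at ωB97M-V/def2-TZVP//B3LYP-D3(BJ)/def2-SVP in the gas phase and, for the modified low modes, to a 36.8 kcal/mol barrier in free energy (low modes after Grimme, 1 M) above the separated molecules at ωB97M-V/def2-TZVP//B3LYP-D3(BJ)/def2-SVP in the gas phase.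

What do other levels give for the same geometries? Side by side, with the saddle point and the minima on both sides kept as optimised at B3LYP-D3(BJ)/def2-SVP, the barrier in electronic energy above the separated molecules in the gas phase comes to 17.1 kcal/mol at B3LYP-D3(BJ)/def2-SVP, 14.8 kcal/mol at PBE0-D3(BJ)/def2-SVP, 17.5 kcal/mol at PBE0-D3(BJ)/def2-TZVP and 22.7 kcal/mol at ωB97M-V/def2-TZVP. Against the level of the geometry, in electronic energy in the gas phase, the change from B3LYP-D3(BJ)/def2-SVP to PBE0-D3(BJ)/def2-SVP//B3LYP-D3(BJ)/def2-SVP lowers the barrier, counted from the separated molecules, by 2.3 kcal/mol. With the other basis set, in electronic energy in the gas phase, the change from B3LYP-D3(BJ)/def2-SVP to PBE0-D3(BJ)/def2-TZVP//B3LYP-D3(BJ)/def2-SVP moves the barrier, counted from the separated molecules, by 0.4 kcal/mol, which counts as about the same.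

The medium remains. For one continuum, going from the gas phase to a conductor-like polarizable continuum model of toluene at B3LYP-D3(BJ)/def2-SVP, in electronic energy, moves the barrier, counted from the separated molecules, by 0.9 kcal/mol, which counts as about the same. For the other, going from the gas phase to a conductor-like polarizable continuum model of acetonitrile at B3LYP-D3(BJ)/def2-SVP, in electronic energy, raises the barrier, counted from the separated molecules, by 1.8 kcal/mol.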